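On seeing the two structures, the forecaster thought of a dihydrogen loss through a closed loop of atoms. Let us put the reactant on the board, `O[C:3]([OH:5])=[CH:8][CH:6](O)O`, and beside it the products `O[C:3](=[O:5])[CH:8]=[C:6](O)O` and `[H][H]`. The forecaster pictured the hydroxyl hydrogen and the methine hydrogen being handed to one another while the double bond moves along the carbon chain. It reasoned that no charged intermediate would be needed. It argued that the two hydroxyl groups on the methine carbon should make its hydrogen hydridic, and that such a hydrogen would suit the protic one leaving oxygen. The forecaster thought the oxygen-bound hydrogen would add to the cost. It also reasoned that two sigma bonds would have to give way in one motion, and that the overlap between the two hydrogens should stay poor until they come close. The barrier was expected to be a costly one for those reasons. For the geometry, the forecaster expected both breaking bonds to be stretched, and it expected the new bond between the hydrogens to be short yet not at the length of free dihydrogen. It judged bond making and bond breaking to be about equally advanced, and that the transition state would therefore be central.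

Now we walk through what can be read off the drawing. H5 sits on O5, and O5 sits on C3. C3 is doubly bonded to C8, and C8 is joined to C6, which carries H6 and two hydroxyl groups. O5-H5 breaks, C6-H6 breaks, and H5-H6 forms, while the double bond moves from C3-C8 to C6-C8 and C3-O5 rises to a double bond. At the saddle point the reacting atoms H5, O5, C3, C8, C6 and H6 form a ring of six atoms.

We begin with the geometry of the new bond. The optimised saddle point has an H5-H6 distance of 0.99 Å at the transition state, and we can set beside it an H5-H6 distance of 0.76 Å at the product end of the path. The blind forecast of 0.93 Å for H5-H6 at the transition state is 0.06 Å shorter than the calculated value and counts as a hit. Next we turn to the carbon end of the ring. There we start from a C6-H6 distance of 1.10 Å at the reactant end of the path and arrive at a C6-H6 distance of 1.64 Å at the transition state. On this second distance, the forecast of 1.50 Å for C6-H6 is 0.14 Å shorter than the calculated value and counts as a hit. For the oxygen end the computed structures show an O5-H5 distance of 0.99 Å at the reactant end of the path and an O5-H5 distance of 1.27 Å at the transition state. The saddle point carries a single imaginary frequency of 1506i cm-1.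

How far has each bond come? A word on bookkeeping before we answer: the charges are IAO charges and the bond orders are of Wiberg's kind, in the IAO basis, at B3LYP-D3(BJ)/def2-SVP. In the calculation, H5-H6 has covered 45% of the way to its product bond order at the transition state, and O5-H5 has covered 45% of the way to its product bond order. For the bond at carbon, C6-H6 has covered 63% of the way to its product bond order. Over the set, the three forming and breaking bonds have made 51% of their change in bond order on average. As to the place of the saddle point on the path, the blind forecast that the transition state would be central holds: the transition state is central. We can also follow H6 itself, which goes from a charge of 0.13 e on H6 at the reactant end of the path to a charge of -0.16 e on H6 at the transition state. Its partner H5 goes from a charge of 0.36 e on H5 at the reactant end of the path to a charge of 0.21 e on H5 at the transition state.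

What remains is the height of the climb. Our convention for it: the level is ωB97M-V/def2-TZVP//B3LYP-D3(BJ)/def2-SVP in the gas phase and the energies are given in electronic energy, unless something else is named; a barrier is counted from the minimum at the reactant end of the path. From the reactant `OC(O)=CC(O)O` the calculation finds a barrier in electronic energy above the minimum at the reactant end of the path at ωB97M-V/def2-TZVP//B3LYP-D3(BJ)/def2-SVP in the gas phase that comes to 51.0 kcal/mol. The blind forecast of 56.0 kcal/mol for the barrier in electronic energy above the minimum at the reactant end of the path at ωB97M-V/def2-TZVP//B3LYP-D3(BJ)/def2-SVP in the gas phase lies 5.0 kcal/mol over the calculated value.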